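The drawing in front of me is `c1ccc(C/[N:8]=[CH:1]/[CH:4]=[CH:7]\[O:6][SiH3:5])cc1>>c1ccc(C[N:8]([SiH3:5])/[CH:1]=[CH:4]\[CH:7]=[O:6])cc1`. The forecaster reasoned that O6 would hand Si5 over to N8 while the double bonds of the chain shifted in register. The step drawn here, read from left to right, is a 1,5-shift of a silyl group from oxygen to nitrogen.

I read the chain for myself. On the left, Si5 sits on O6 and carries three hydrogens. O6 is joined to C7. C7 is double bonded to C4. C4 is joined to C1, and C1 is double bonded to N8. N8 carries the benzyl group. On the right, Si5 sits on N8 and O6 is a carbonyl oxygen on C7. So N8-Si5 forms and O6-Si5 breaks. C7-O6 rises to a double bond, and so does C1-C4. N8-C1 drops to a single bond, and so does C4-C7.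

Now the forecaster's route from these structures. The forecaster reasoned that O6 and C1 stood cis across the double bond of the reactant. It reasoned that the nitrogen lone pair would point back toward Si5. The forecaster pictured O6, C7, C4, C1, N8 and Si5 closing into a ring. The forecaster pictured silicon passing through a trigonal bipyramid with O6 and N8 in the two apical positions. It argued that silicon would be comfortable in such an arrangement. The small hydrogens on silicon should leave it accessible. The forecaster reasoned that the main cost would be the partial loss of the strong silicon-oxygen bond before the new silicon-nitrogen bond was complete. It thought that some conjugation would go as well. The forecaster inferred a barrier from those costs. Both contacts to silicon should come out alike in size, with the nitrogen contact the longer of the two. The forecaster concluded that the transition state would be central.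

I stop reasoning there and open the calculation. One question at a time. I fix the convention for energies now: barriers are counted from the reactant at its lowest located minimum; unless something else is named they are given in free energy (harmonic, 1 atm), in the gas phase, at ωB97M-V/def2-TZVP//B3LYP-D3(BJ)/def2-SVP. I take the overall balance of the step next. It comes to a reaction energy of -0.2 kcal/mol in free energy (harmonic, 1 atm) between the separate, relaxed molecules of the two sides at ωB97M-V/def2-TZVP//B3LYP-D3(BJ)/def2-SVP in the gas phase. Now the climb. The step costs a barrier of 3.6 kcal/mol in free energy (harmonic, 1 atm) above the reactant at its lowest located minimum at ωB97M-V/def2-TZVP//B3LYP-D3(BJ)/def2-SVP in the gas phase. The blind forecast of 24.0 kcal/mol for the barrier in free energy (harmonic, 1 atm) above the reactant at its lowest located minimum at ωB97M-V/def2-TZVP//B3LYP-D3(BJ)/def2-SVP in the gas phase came out 20.4 kcal/mol too high.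

I turn to the geometry of the saddle point. It is a true saddle, with a single imaginary frequency of 233i cm-1. I begin on the oxygen side, where the reactant has O6-Si5 measuring 1.74 Å at the reactant end of the path. The optimised saddle point has O6-Si5 measuring 1.86 Å at the transition state. The forecast of 2.00 Å for O6-Si5 came out 0.14 Å too long, which counts as a hit. On the nitrogen side I find N8-Si5 measuring 1.99 Å. The forecast of 2.08 Å for N8-Si5 came out 0.09 Å too long, which counts as a hit. Then comes N8-Si5 measuring 1.84 Å at the product end of the path.

Lengths alone leave me short of a measure of progress. Charges are IAO charges and bond orders are Wiberg bond orders in the IAO basis, at B3LYP-D3(BJ)/def2-SVP. At the saddle point the two bonds at silicon show a bond order of 0.52 for N8-Si5 at the transition state and a bond order of 0.50 for O6-Si5. Along the chain I read a bond order of 1.29 for C1-C4 and a bond order of 1.35 for C7-O6. Next I read a bond order of 1.57 for N8-C1 and a bond order of 1.47 for C4-C7.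

Charges next, each atom taken on its own. For silicon I set a charge of 0.83 e on Si5 at the reactant end of the path beside a charge of 0.79 e on Si5 at the transition state. For oxygen I set a charge of -0.52 e on O6 at the reactant end of the path beside a charge of -0.48 e on O6 at the transition state. For nitrogen I set a charge of -0.27 e on N8 at the reactant end of the path beside a charge of -0.28 e on N8 at the transition state.

What does the motion across the saddle look like? Of the stretching of the two forming and breaking bonds in the imaginary mode, N8-Si5 makes up 52%. Of the stretching of the two forming and breaking bonds in the imaginary mode, O6-Si5 makes up 48%.

How far have the two bonds come? N8-Si5 stands at 57% of its change in bond order at the transition state. O6-Si5 stands at 39% of its change in bond order. On average the two forming and breaking bonds stand at 48% of their change in bond order. The blind forecast that the transition state would be central holds: the saddle point is central.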